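The forecaster could see the drawing of the step and the list of bonds that change, and could see no number from the calculation. For anyone planning a reaction that is a familiar position: a structure on the page and a question about what it will do. The step as drawn is `CCOC(=O)/[C:9]([CH3:8])=[CH:4]/[CH:3]=[N:7]/C>>CCOC(=O)[C:9](=[CH2:8])/[CH:4]=[CH:3]\[NH:7]C`.

Read the left side along the chain. C9 carries the ethyl ester and the methyl carbon C8, and C9 is double-bonded to C4. C4 is joined to C3, and C3 is double-bonded to N7, which carries its own methyl group. On the right, the former H8 sits on N7, C8 is a methylene end double-bonded to C9, and C4 and C3 share the double bond. H8-C8 breaks and H8-N7 forms. C8-C9 and C4-C3 each rise to a double bond, while C9-C4 and C3-N7 each drop to a single bond. No bond to the ester or to the methyl group on nitrogen is on the list.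

The step drawn here, read from left to right, is a [1,5] sigmatropic shift of hydrogen from a methyl group, cis to the imine carbon and facing the lone pair of nitrogen, to the nitrogen of a 1-azadiene, giving a dienamine.

The forecaster judged that the imine nitrogen would accept the hydrogen more readily than a carbon end would. It reasoned that the barrier should therefore lie below that of an all-carbon shift. The forecaster argued that the hydrogen would still have a fairly long gap to cross. It also expected the chain to have to bend from its extended shape. Those opposing considerations were what the forecaster thought should fix its figure for the barrier. The forecaster expected H8 to be shared about evenly between C8 and N7. It thought that a product stabilised by conjugation and a strongly accepting nitrogen would place the transition state centrally. It reasoned that a nitrogen-hydrogen bond would be the shorter kind at rest, and that H8-C8 should therefore stand a bit longer than H8-N7.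

Now to the calculation, and the height of the climb. What follows is electronic energy at ωB97M-V/def2-TZVP on geometries from B3LYP-D3(BJ)/def2-SVP in the gas phase, with each barrier counted from the reactant at its lowest located minimum, wherever nothing else is named. On the geometries optimised at B3LYP-D3(BJ)/def2-SVP, the saddle point's and those of the minima on both sides, the barrier in electronic energy above the reactant at its lowest located minimum in the gas phase comes to 26.5 kcal/mol at B3LYP-D3(BJ)/def2-SVP, 27.7 kcal/mol at B3LYP-D3(BJ)/def2-TZVP, 31.5 kcal/mol at M06-2X/6-31G(d), 29.4 kcal/mol at ωB97X-D/def2-TZVP and 30.1 kcal/mol at ωB97M-V/def2-TZVP. The blind forecast of 31.0 kcal/mol for the barrier in electronic energy above the reactant at its lowest located minimum at ωB97M-V/def2-TZVP//B3LYP-D3(BJ)/def2-SVP in the gas phase came out 0.9 kcal/mol too high, which counts as a hit.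

The surrounding medium comes next. At B3LYP-D3(BJ)/def2-SVP, in electronic energy, the SMD (solvation model based on density) continuum model of acetonitrile in place of the gas phase moves the barrier, counted from the reactant at its lowest located minimum, by 0.3 kcal/mol: the two values count as about the same. At B3LYP-D3(BJ)/def2-SVP, in electronic energy, the SMD (solvation model based on density) continuum model of toluene in place of the gas phase moves the barrier, counted from the reactant at its lowest located minimum, by 0.2 kcal/mol: the two values count as about the same. The whole step carries a reaction energy that comes to 3.7 kcal/mol between the reactant and the product, each at its lowest located minimum, in electronic energy at ωB97M-V/def2-TZVP//B3LYP-D3(BJ)/def2-SVP in the gas phase.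

Now for the hydrogen itself. The path runs in one stage, and the saddle point on that path has a single imaginary frequency of 1810i cm-1. On the carbon side, the calculation has H8-C8 measuring 1.10 Å at the reactant end of the path and H8-C8 measuring 1.40 Å at the transition state. The forecast of 1.40 Å for H8-C8 came out exactly right, which counts as a hit. On the nitrogen side, the path ends with H8-N7 measuring 1.02 Å at the product end of the path, and the saddle point has H8-N7 measuring 1.31 Å at the transition state. The forecast of 1.32 Å for H8-N7 came out 0.01 Å too long, which counts as a hit. Both bonds have a part in the motion across the saddle: H8-N7 makes up 52% of the stretching of the two forming and breaking bonds in the imaginary mode, while H8-C8 makes up 48% of the stretching of the two forming and breaking bonds in the imaginary mode.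

Next come the electrons, and the terms need pinning down. By bond order is meant the Wiberg bond order in the IAO basis, by charge the IAO charge, at B3LYP-D3(BJ)/def2-SVP. The migrating hydrogen has 0.15 e on H8 at the reactant end of the path and 0.21 e on H8 at the transition state. The carbon it leaves has -0.40 e on C8 at the reactant end of the path and -0.45 e on C8 at the transition state. The nitrogen it reaches has -0.26 e on N7 at the reactant end of the path and -0.25 e on N7 at the transition state.

The chain bonds are worth reading one pair at a time. The pair drawn double on the right shows a C8-C9 bond order of 1.31 and a C4-C3 bond order of 1.33. The pair drawn double on the left shows a C9-C4 bond order of 1.44 and a C3-N7 bond order of 1.54. The two bonds to the hydrogen show an H8-N7 bond order of 0.45 and an H8-C8 bond order of 0.44. How far has each of those come? H8-N7 has covered 50% of the way to its product bond order, and H8-C8 has covered 54% of the way to its product bond order. On average the two forming and breaking bonds stand at 52% of their change in bond order. The blind forecast that the transition state would be central holds: the saddle point is central.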